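This case opens at the reactant end of the path, where every bond stands as drawn on the left of the scheme: `CS[C:5]#[CH:1].C[BH:7]C>>CS/[CH:5]=[CH:1]/[B:7](C)C`. The step drawn here, read from left to right, is a hydroboration of an alkyne by a free monomeric borane, boron and hydrogen adding to one side over four centres.

The left side holds two molecules. One is `[CH:1]#[C:5]SC`, an alkyne whose triple bond joins C1 and C5; C5 carries the sulfur with its methyl group, and C1 carries a single hydrogen. The other is `C[BH:7]C`, in which B7 carries two methyl groups and H7. On the right side, C1 carries B7 along with its own hydrogen, and C5 carries the former H7 along with the sulfur. Two bonds form, C1-B7 and C5-H7, and one breaks, B7-H7. So H7 passes from B7 to C5, and B7 takes up C1 as a new bonding partner. C1-C5 is drawn triple on the left and double on the right. The two methyl groups on boron stay as drawn, and so does the methyl group on sulfur. The drawn structures leave open how high the path climbs, where its transition state lies, and in what order the three bonds change.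

Two conventions apply to all that comes next. Throughout, energies are given in electronic energy at B3LYP-D3(BJ)/def2-SVP in the gas phase, unless something else is named, and a barrier is counted from the complex of the two partners. In addition, the charges are IAO charges and the bond orders are of Wiberg's kind, in the IAO basis.

The atoms to watch are C1, B7 and H7, along with C5, and the bonds to watch are C1-B7, C5-H7 and B7-H7. In the calculation, 25% into the stretch of the path in which the bonds change, the electronic energy at B3LYP-D3(BJ)/def2-SVP in the gas phase stands at 3.5 kcal/mol above the complex of the two partners; C1-B7 is 1.81 Å long (bond order 0.51), C5-H7 is 2.21 Å long (0.03), B7-H7 is 1.23 Å long (0.89).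

Where does the transition state lie? The transition state lies at 37% of the stretch of the path in which the bonds change. Judged by how far the bond changes have come at the transition state, 30% on average (under 40% early, over 60% late), the transition state is early; the per cent of the stretch says where it lies on the way, which is another measure.

How high is this saddle point? The calculation assigns it a 4.9 kcal/mol barrier in electronic energy above the complex of the two partners at B3LYP-D3(BJ)/def2-SVP in the gas phase. Beside it stands a 6.1 kcal/mol barrier in electronic energy above the complex of the two partners at ωB97M-V/def2-TZVP//B3LYP-D3(BJ)/def2-SVP in the gas phase.

At the transition state, how do C5-H7 and B7-H7 each compare with C1-B7? At the transition state, C5-H7 is less advanced than C1-B7. At the transition state, B7-H7 is less advanced than C1-B7.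

Do the bonds change together or one after the other? Along the path C5-H7 lags behind C1-B7, and along the path B7-H7 lags behind C1-B7. The path runs in one stage.

Attention now turns to H7, which is drawn on B7 on the left of the scheme and on C5 on the right. Then 75% into the stretch of the path in which the bonds change, the electronic energy at B3LYP-D3(BJ)/def2-SVP in the gas phase stands at 24.4 kcal/mol below the complex of the two partners; C1-B7 is 1.58 Å long (bond order 0.94), C5-H7 is 1.12 Å long (0.84), B7-H7 is 1.85 Å long (0.09).

The point at 75% of that stretch is not the path's end: its energy stands 29.3 kcal/mol above the minimum at the product end of the path. The calculation gives a -53.7 kcal/mol reaction energy in electronic energy between the minima at the two ends of the path at B3LYP-D3(BJ)/def2-SVP in the gas phase.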